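Question: how does the five-membered ring of `Cc1c[nH]c(=O)[nH]1` contract to the three-membered ring of `[H]/N=C(\C)[C@H]1NC1=O`, where does the transition state lie on the path, and how high is the barrier?

Start with the structures as drawn; the labelled reaction is `C[c:9]1[cH:8][nH][c:1](=O)[nH:3]1>>[H]/[N:3]=[C:9](\C)[C@H:8]1N[C:1]1=O`. C1 is the carbonyl carbon of the five-membered ring and sits between two ring nitrogens, each carrying a hydrogen; one of them is N3. N3 is also joined to C9, which bears the methyl group. C9 is joined to C8, a ring carbon with one hydrogen, and C8 is joined to the second ring nitrogen. In the product, C1, C8 and that second nitrogen make up a three-membered ring that still holds the carbonyl group, while C9 and N3 stand outside it as an imine. Two bonds therefore change as drawn. N3-C1 breaks. C1-C8 forms. The four reacting atoms C1, N3, C9 and C8 make a ring of four in the transition state, and no hydrogen changes its place.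

What would one expect from the structures alone? The forecaster reasoned that the reactant gives up the delocalization of its ring and that the product packs a carbonyl group and a nitrogen into a small ring. It reasoned that the product should therefore lie high above the reactant, so the transition state was expected to be late. The forecaster argued that N3 would have to let go of C1 sooner than C8 could reach it. It pictured the carbonyl carbon as electrophilic once N3 departs, and C8 was expected to attack it afterwards. The forecaster concluded that the path would pass an opened region ahead of closure and would run in two stages through one transition state. The barrier was expected to exceed the energy of the product.

Now follow the path. Two conventions come in front of the numbers: the level is B3LYP-D3(BJ)/def2-SVP in the gas phase and the energies are given in electronic energy, unless something else is named; a barrier is counted from the minimum at the reactant end of the path. Also, the charges are IAO charges and the bond orders are of Wiberg's kind, in the IAO basis.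

Look at the two changing bonds near the start of the stretch, with the five-membered ring still closed as drawn. The calculation gives that 4% into the stretch of the path in which the bonds change, the electronic energy at B3LYP-D3(BJ)/def2-SVP in the gas phase stands at 45.2 kcal/mol above the minimum at the reactant end of the path; C1-C8 is 2.16 Å long (bond order 0.02), N3-C1 is 1.52 Å long (0.95).

Where is the top of the path? By the calculation, the transition state comes at 58% of the stretch of the path in which the bonds change. The climb there comes out as a barrier of 83.4 kcal/mol in electronic energy above the minimum at the reactant end of the path at B3LYP-D3(BJ)/def2-SVP in the gas phase. A single-point energy on the same geometries gives a barrier of 81.7 kcal/mol in electronic energy above the minimum at the reactant end of the path at ωB97M-V/def2-TZVP//B3LYP-D3(BJ)/def2-SVP in the gas phase. On the height: the blind forecast of 75.0 kcal/mol for the barrier in electronic energy above the minimum at the reactant end of the path at B3LYP-D3(BJ)/def2-SVP in the gas phase came out 8.4 kcal/mol too low. On the place of the top: the blind forecast that the transition state would be late does not hold: judged by how far the bond changes have come, the transition state is central.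

Next, look beyond the top, at the gap between the carbonyl carbon and C8 and at what remains of the link to N3. The calculation finds that 74% into the stretch of the path in which the bonds change, the electronic energy at B3LYP-D3(BJ)/def2-SVP in the gas phase stands at 79.8 kcal/mol above the minimum at the reactant end of the path; C1-C8 is 1.90 Å long (bond order 0.43), N3-C1 is 2.43 Å long (0.10).

Which of the two bonds changes sooner? According to the calculation, N3-C1 reaches half of its change at 33% of the stretch of the path in which the bonds change, whereas C1-C8 reaches half of its change at 75% of that stretch. On the sequence: the blind forecast that N3-C1 would change before C1-C8 along the path holds: along the path C1-C8 lags behind N3-C1. On the number of stages: the forecast that the path would run in two stages does not hold: along the path the bonds change in one stage.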